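`[RhH2+:5]<-1<-2(<-[P:3](C)(C)CCC[P:7]2(C)C)(<-[OH:4]C)<-[CH2:2]=[CH:8]1CSC[C@H]1O[C@@H](n2c3c(nc2)c([N+](=[O:1])[O-])ccc3)[C@H](O)[C@@H]1O`

How high is the barrier for H5 to hop from rhodium onto C2? Here is the step: `[RhH2+:5]<-1<-2(<-[P:3](C)(C)CCC[P:7]2(C)C)(<-[OH:4]C)<-[CH2:2]=[CH:8]1CSC[C@H]1O[C@@H](n2c3c(nc2)c([N+](=[O:1])[O-])ccc3)[C@H](O)[C@@H]1O>>[RhH+:5]<-1([C@H:8](CSC[C@@H]2[C@H]([C@@H](O)[C@H](n3c4cccc(c4nc3)[N+](=[O:1])[O-])O2)O)[CH3:2])(<-[P:3](C)(CCC[P:7]1(C)C)C)<-[OH:4]C` The step is an insertion of an alkene into one rhodium-hydrogen bond of a cationic dihydride. C8 carries a thioether arm leading through sulfur to a sugar ring, and that ring holds a benzimidazole with a nitro group, which contains O1, while H4 is the hydroxyl hydrogen of the methanol. OrbMol v2 (a neural network potential) yielded both energies and geometries. At the start Rh5 carries bis(dimethylphosphino)propane and methanol. At the start the alkene is already lined up with the bond from Rh5 to H5. The system holds one positive charge overall, and no counterion was included. One arrangement of the ligands was computed. This is one step of the cycle, from a complex treated as formed.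

The forecaster, given the kind of step, the drawing and a short note on the start and no number, reasoned that an electron-poor cationic rhodium centre polarised the alkene, with the hydride already aligned, so transfer of H5 to C2 should be easy through a compact saddle point. It took the diphosphine to hold both phosphorus atoms firmly and push electron density onto the metal, with its methyl groups adding little crowding and a strong donor probably opposite the hydride weakening the metal-hydrogen bond, and it settled on a low barrier. It reasoned that hydrogen going to terminal C2 left the metal on substituted C8, a secondary alkyl that cost some strain, while the distant nucleoside acted mainly through weak contacts. Trading a metal-hydrogen bond and an alkene pi bond for a carbon-hydrogen bond and a metal-carbon bond looked favourable, though the step left an unsaturated centre. It judged that an agostic contact or the neighbouring sulfur would repay part of that loss, with labile methanol staying on the metal to support the cation, and it committed to moderate exothermicity. It placed the saddle point early to central, with the hydrogen still substantially held by the metal as it bridged to C2.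

Now the calculation. OrbMol v2 was fitted to ωB97M-V/def2-TZVPD; a small network taught at this level on like steps corrected the electronic energies. Zero-point energy is left out of the electronic energies, and a hydrogen moves in this step. Barriers start from the starting minimum, as gas-phase electronic energy. The computation finds a barrier that comes to 3.5 kcal/mol. The barrier comes from one starting conformer. On the barrier the forecaster gave 7.0 kcal/mol, which is 3.5 kcal/mol too high. The second minimum sits 1.7 kcal/mol below the first. That leaves 5.2 kcal/mol for the reverse step. On the end minus the start the forecaster offered -8.0 kcal/mol, which is 6.3 kcal/mol too low.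

Now the geometry. C2-H5 forms while Rh5-H5 and Rh5-C2 turn into an agostic contact. Rh5-H5 comes to 1.62 Å in the transition structure, against 1.58 Å before the step and 1.82 Å after the step. The guess for Rh5-H5 in the transition state, 1.67 Å, was 0.05 Å too long. Rh5-C2 passes from 2.25 Å before the step to 2.22 Å at the transition state and to 2.29 Å after the step. The angle Rh5-H5-C2 is 71° before the step, about 90° at the transition state and 97° after the step. C8-C2 goes from 1.37 Å through 1.42 Å in the transition structure to 1.49 Å. At the transition state Rh5-C8 is 2.17 Å, after the step 2.08 Å. C2-H5 is 1.19 Å after the step. The saddle-point length of C2-H5 is left out, as the method fixes it less well. Though it is not drawn, at the end H5 and C2 are still held by Rh5, an agostic contact. Rh5-P7 is 2.36 Å before the step, 2.31 Å at the saddle point and 2.23 Å after the step. At the saddle point Rh5-P3 measures 2.31 Å; it is 2.26 Å before the step and 2.36 Å after the step. The contact H4···O1 is 1.8 Å before the step, 1.9 Å in the transition state and 1.9 Å after the step.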